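`COC(=O)[C:8]1=[C:7](C(F)(F)F)[N:4](C)[C:2](=[O:6])[C:10]1=O>>COC(=O)[C:8](/[C:7](C(F)(F)F)=[N:4]/C)=[C:10]=O.[C-:2]#[O+:6]`

`COC(=O)[C:8]1=[C:7](c2ccc(C#N)cc2)[N:4](C)[C:2](=[O:6])[C:10]1=[O:3]>>COC(=O)[C:8](/[C:7](c1ccc(C#N)cc1)=[N:4]/C)=[C:10]=[O:3].[C-:2]#[O+:6]`

Each of the two reactions drawn here, read from left to right, is a loss of carbon monoxide from a pyrrole-2,3-dione to an imidoylketene.

The single change between the two structures is the group on C7: a trifluoromethyl group in the trifluoromethyl member, a 4-cyanophenyl group in the 4-cyanophenyl member, the latter joined through a ring carbon of its benzene ring. Everything else in the two drawings is the same.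

Each reactant is a five-membered ring of one nitrogen and four carbons. Going round it in either member: N4 carries a methyl group and is bonded to C2 and C7. C2 is a carbonyl carbon bearing O6. C10 is a second carbonyl carbon, bonded to C2 and C8. C8 carries the methyl ester and is double-bonded to C7.

In both reactions N4-C2 and C2-C10 break, and no bond forms between atoms that were apart. The ring opens, C2-O6 rises to a triple bond, and C2 with O6 makes up carbon monoxide, one of the two products. In the other product, N4-C7 rises to a double bond, C8-C7 drops to a single bond and C10-C8 rises to a double bond. That product is an open chain: C10 keeps its oxygen as the middle carbon of the ketene, C8 still holds the ester, and C7 is an imine carbon whose nitrogen keeps its methyl group.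

The varied group sits directly on C7. This atom is an end of neither breaking bond, but it is next to N4, which loses C2.

Both levels use one set of geometries, optimised at B3LYP-D3(BJ)/def2-SVP; the barriers are given in electronic energy, in the gas phase; the two barriers have the same kind of zero: the reactant at its lowest located minimum; gaps of 1.0 kcal/mol or less are left uncalled.

At B3LYP-D3(BJ)/def2-SVP one finds a barrier of 43.3 kcal/mol for the trifluoromethyl member and of 44.8 kcal/mol for the 4-cyanophenyl member; between the two lies a gap of 1.5 kcal/mol, the trifluoromethyl member being the lower.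

The trifluoromethyl member comes to a barrier of 38.6 kcal/mol at B3LYP-D3(BJ)/def2-TZVP, the 4-cyanophenyl member to one of 39.6 kcal/mol: the two lie 1.0 kcal/mol apart, too close to call.

Set against B3LYP-D3(BJ)/def2-SVP, B3LYP-D3(BJ)/def2-TZVP moves the trifluoromethyl member's barrier by -4.7 kcal/mol and the 4-cyanophenyl member's by -5.2 kcal/mol; taken as the 4-cyanophenyl member's barrier less the trifluoromethyl member's, the gap is +1.5 kcal/mol at B3LYP-D3(BJ)/def2-SVP and +1.0 kcal/mol at B3LYP-D3(BJ)/def2-TZVP, a move of 0.5 kcal/mol.

Over 202 counted pairs, made of 139 reactions of this class, a single barrier moves by a median of 5.1 kcal/mol, the gap of a pair by a median of 0.3 kcal/mol, signs left aside; eight of ten gaps stay within 0.5 kcal/mol; where the gap is called at B3LYP-D3(BJ)/def2-SVP, in 139 pairs, the order holds at B3LYP-D3(BJ)/def2-TZVP in 126, turns in none and is too close to call in 13; this pair is one of those counted.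

Where a further pair of the class comes in, the gap at B3LYP-D3(BJ)/def2-SVP carries over to B3LYP-D3(BJ)/def2-TZVP as it is, within 0.5 kcal/mol in eight cases of ten; a barrier by itself moves by 5.1 kcal/mol in the median, at least twice as far as a gap (0.3 kcal/mol); how true either level is lies outside these numbers.

Here the gap moves by 0.5 kcal/mol, which is within the allowance of 0.5 kcal/mol; and the order that is called at B3LYP-D3(BJ)/def2-SVP cannot be called at B3LYP-D3(BJ)/def2-TZVP.

How often such an estimate holds was counted on some computed cases of the class; for further cases it may hold less often.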